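Let us put the step on the board: `c1(c(cc(C(F)(F)F)cc1Cl)[C@@H]1C(=C(NC2CCC(C(C1=2)=O)(C)C)C)C(=O)OC[CH:7]=[CH2:8])F.c1(ccc([C:1]#[N+:9][O-:5])cc1)F>>C1CC(C)(C)C(C2=C1NC(C)=C(C(=O)OC[C@H:7]1[O:5][N:9]=[C:1]([CH2:8]1)c1ccc(cc1)F)[C@H]2c1c(c(cc(C(F)(F)F)c1)Cl)F)=O`.

The forecaster reasoned that the aryl nitrile oxide should add across the terminal alkene of the allyl ester. The forecaster was given the structures, the changing bonds, the method and what was asked, but no number.

We can read the drawing ourselves. In the substrate, C7 and C8 share the double bond, with C8 as the terminal methylene and C7 joined through a further methylene to the ester oxygen. In the nitrile oxide, C1 bears the fluorophenyl ring and is triple-bonded to N9, which carries O5. In the product a five-membered ring stands on that further methylene. Its bonds C8-C1 and C7-O5 are the new ones, C8-C7 becomes a single bond, and C1 and N9 share a double bond.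

The forecaster judged that nitrile oxides were reactive dipoles and that the step should release a lot of energy, so it expected an early transition state with both new bonds long. The forecaster expected the contact between C1 and the terminal C8 to be the shorter of the two. The forecaster reasoned that the oxygen would approach the more substituted C7 and that its bond would form later. For the barrier, the forecaster reasoned from small nitrile oxides and simple alkenes. The forecaster thought that attraction between the fluorophenyl ring and the large framework of the substrate should lower the barrier of those small partners.

Now we turn to the calculation.

This is a cycloaddition of a nitrile oxide to a terminal alkene.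

For the energies, barriers count from the separate molecules, in gas-phase electronic energy.

Energies and geometries stem from a neural network potential, OrbMol v2. The potential approximates ωB97M-V/def2-TZVPD. Energies and geometries both carry a correction from a small network trained on similar steps at the potential's target DFT level.

For the whole step we find a -59.7 kcal/mol reaction energy between the isolated, relaxed molecules of the two sides. What is the barrier? On the board goes a barrier of 3.4 kcal/mol. The blind guess of 10.0 kcal/mol for the barrier lies 6.6 kcal/mol over the calculated value. A single starting conformer underlies the barrier.

How far have the bonds changed at the transition state? Here GFN2-xTB supplied the Wiberg bond orders and the charges. The new bonds show a C8-C1 bond order of 0.30 in the transition state and a C7-O5 bond order of 0.20. Beside these we write a C8-C7 bond order of 1.66, a C1-N9 bond order of 2.06 and an N9-O5 bond order of 1.35.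

What about charge between the partners? We note that the substrate has given up electron density at the saddle point, and the fluorophenyl nitrile oxide has taken up electron density at the saddle point.

Now the distances. In the product we read C8-C1 measuring 1.50 Å at the path's end, and C7-O5 measuring 1.44 Å in the path's last minimum. Turning to the saddle point, we write down C8-C1 measuring 2.09 Å at the transition state. The forecast of 2.27 Å for C8-C1 is 0.18 Å longer than the calculated value. For the oxygen side we have C7-O5 at 2.31 Å at the saddle point. The forecast of 2.42 Å for C7-O5 is 0.11 Å longer than the calculated value.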